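To the forecaster, the step from `C[C:6](=O)[CH:4](N)/[C:7](C)=[CH:2]/O` to `C[C:6](=O)[C:7]1(C)[CH:2](O)[CH:4]1N` looked like an acetyl group walking from one carbon to its neighbour while a ring of three carbons closes. As drawn, the acetyl carbon C6 is bonded to C4, the carbon that bears the amino group. In the product C6 sits on C7, the carbon with the methyl group, and C4 is joined to C2, the carbon with the hydroxyl group. No atom enters the molecule and none departs.

How high should the barrier be? The forecaster reasoned that a neutral, closed-shell molecule offers no cationic centre to make a bridging acyl group cheap. It thought that the amino group, the hydroxyl group and the carbonyl of the migrating group would each help somewhat. The forecaster argued that a double bond would be given up for a three-membered ring. It also expected one carbon-carbon bond to stretch a long way before the new bonds could pay for it. A very high barrier was therefore expected.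

What should the saddle point look like? The forecaster pictured C6 roughly midway between C4 and C7. It expected a strongly stretched link from C4 to the acetyl carbon, and it expected C2 to be drawn in from a nonbonded separation toward C4. The forecaster judged bond making and bond breaking to be balanced, so it expected a central transition state.

Where do the reacting atoms stand at the saddle point? They form a ring of four atoms there, made of C4, C6, C7 and C2. For the closing bond of the ring, the optimised structure has a C4-C2 distance of 1.87 Å at the transition state, against a C4-C2 distance of 1.48 Å at the product end of the path. The blind forecast of 2.05 Å for C4-C2 at the transition state is 0.18 Å longer than the calculated value.

The bond that carries the acetyl group in the reactant comes next. It starts from a C4-C6 distance of 1.54 Å at the reactant end of the path, and the saddle point shows a C4-C6 distance of 1.65 Å at the transition state. On this distance, the forecast of 2.15 Å for C4-C6 is 0.50 Å longer than the calculated value.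

How does the new home of the acetyl group compare? In the computed geometry, C4-C6 at the transition state, 1.65 Å, is longer than C6-C7, 1.59 Å.

What does the climb cost? For the energies, the level is ωB97M-V/def2-TZVP//B3LYP-D3(BJ)/def2-SVP in the gas phase and the energies are given in electronic energy, unless something else is named; a barrier is counted from the minimum at the reactant end of the path. The calculation finds a barrier in electronic energy above the minimum at the reactant end of the path at ωB97M-V/def2-TZVP//B3LYP-D3(BJ)/def2-SVP in the gas phase that comes to 75.1 kcal/mol. As to its height, the blind forecast of 72.0 kcal/mol for the barrier in electronic energy above the minimum at the reactant end of the path at ωB97M-V/def2-TZVP//B3LYP-D3(BJ)/def2-SVP in the gas phase lies 3.1 kcal/mol under the calculated value.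

How far have the bonds come at the top? To fix the terms, the charges are IAO charges and the bond orders are of Wiberg's kind, in the IAO basis, at B3LYP-D3(BJ)/def2-SVP. By that count, C6-C7 has made 78% of its change in bond order at the transition state, while C4-C2 has made 55% of its change in bond order. For the bond to be given up, C4-C6 has made 23% of its change in bond order. Bond making thus runs ahead of bond breaking, whereas the forecaster had judged the two to be balanced. In the same analysis, on average the three forming and breaking bonds stand at 52% of their change in bond order. Concerning the place of the saddle point on the path, the blind forecast that the transition state would be central holds: the saddle point is central.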